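At the reactant end of the path, before any bond has started to change, there are two separate molecules, a nitrile sulfide and an alkyne that carries bromine. The reaction as drawn is `c1cc([C:3]#[N+:7][S-:1])ccc1C1CC1.Br[C:8]#[CH:9]>>Br[c:8]1[s:1][n:7][c:3](-c2ccc(C3CC3)cc2)[cH:9]1`. As drawn, from left to right, this step is a 1,3-dipolar cycloaddition of a nitrile sulfide to an alkyne.

The nitrile sulfide `[S-:1][N+:7]#[C:3]c1ccc(C2CC2)cc1` holds a chain of three atoms, C3, N7 and S1. C3 is triply bonded to N7, N7 carries the formal positive charge, and S1, bonded to N7 alone, carries the formal negative charge. Outside that chain, C3 bears a benzene ring, and the para position of that ring carries a cyclopropyl group. The alkyne `[CH:9]#[C:8]Br` is bromoacetylene: C8 bears the bromine, C9 bears a hydrogen, and a triple bond joins C8 to C9.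

Two bonds form in this step. C3-C9 forms between the nitrile carbon and the hydrogen-bearing end of the alkyne. S1-C8 forms between the terminal sulfur and the bromine-bearing end of the alkyne. No bond is drawn as breaking: C3-N7 and C9-C8 each stand as a triple bond in the reactants and as a ring bond in the product `Br[c:8]1[cH:9][c:3](-c2ccc(C3CC3)cc2)[n:7][s:1]1`. The sulfur and the nitrogen stay joined, so S1 and N7 both belong to the new ring. That ring runs from S1 to N7, on to C3, on to C9, on to C8 and back to S1, and the product is an isothiazole.

The drawn structures fix the two ends of the path and no point between them. They also fix what stands at the reacting atoms. In the product C8, bonded to S1, keeps the bromine; C3, bonded to N7, keeps the para-cyclopropylphenyl group; C9, between C3 and C8, keeps its hydrogen. The new bond C3-C9 thus joins a carbon bearing the aryl group to a carbon bearing hydrogen. The new bond S1-C8 joins a sulfur with no substituent apart from N7 to a carbon bearing bromine. The benzene ring and the cyclopropyl group are drawn alike on both sides of the arrow, and the changes as drawn are confined to S1, N7, C3, C9 and C8.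

At B3LYP-D3(BJ)/def2-SVP in the gas phase: electronic energies, counted from the complex of the two partners; a bond's progress is the share made of its change in Wiberg bond order between the path's two ends. 13.7 kcal/mol up to the saddle point, -77.9 kcal/mol from end to end of the path. The saddle point in numbers: C3-C9 2.33 Å (bond order 0.21) and S1-C8 2.74 Å (bond order 0.21). The 205 steps of its class, computed alike, have a median of 18% for how far the two forming bonds have come at the saddle point, and eight of ten lie between 16% and 20%; here it is 18% on the mean: this step lies inside that span. Of these steps the half with a reaction energy of -75.4 kcal/mol or under has its saddle points at a median of 17%, the other half at 19%: in this class the bonds have come less far at the saddle points of the more downhill steps; this step is of the more downhill half. Beside two other classes computed alike, from the most downhill on, each with its median reaction energy and the median of how far the bonds have come at its saddle points: this step's class, 205 steps: -75.4 kcal/mol, 18%; a transfer of two hydrogens from an amine borane to a carbonyl group, 97 steps: -15.3 kcal/mol, 38%; a 1,5-electrocyclisation of a vinyldiazo compound to a 3H-pyrazole, 58 steps: -2.4 kcal/mol, 41%. In this step's class the bonds have come within 2 points of the class's median in eight of ten or more of the steps: so much to allow for on a next step of the class; less far the more downhill that next step is. At the more reliable ωB97M-V/def2-TZVP the median reaction energy for this step's class would be about -83 kcal/mol in place of -75.4 kcal/mol. At ωB97M-V/def2-TZVP the median reaction energy for the 1,5-electrocyclisation of a vinyldiazo compound to a 3H-pyrazole would be about -9 kcal/mol in place of -2.4 kcal/mol.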